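Question: in the step `[CH:9]#[N+:7][NH-:2].CCOC(=O)/[CH:3]=[CH:4]/C>>CCOC(=O)[C@@H:3]1[CH:9]=[N:7][NH:2][C@H:4]1C`, which bonds change between which atoms, and what stands at each reacting atom?

The step drawn here, read from left to right, is a 1,3-dipolar cycloaddition of a nitrile imine to an alkene.

C9-C3 and N2-C4 have to be made, and these are the two bonds that form. No bond breaks: the atoms joined in the reactants stay joined. C9-N7 is a triple bond as drawn in the reactant and a double bond as drawn in the product. C3-C4 drops to a single bond. N7-N2 is drawn as a single bond on both sides of the arrow.

The nitrile imine `[CH:9]#[N+:7][NH-:2]` is a chain of three heavy atoms. Its terminal carbon C9 carries one hydrogen, N7 in the middle carries the formal positive charge and no hydrogen, and N2 at the other end carries the formal negative charge and one hydrogen. The alkene `CCOC(=O)/[CH:3]=[CH:4]/C` is ethyl crotonate, and its double bond is drawn trans. C3 carries one hydrogen and the ethyl ester group, joined through the carbonyl carbon. C4 carries one hydrogen and a methyl group. As drawn, the carbon end of the nitrile imine bonds to the ester-bearing C3, and its nitrogen end bonds to the methyl-bearing C4. At the saddle point the reacting atoms form a ring of five atoms, and the ester carbonyl group is s-cis to the reacting C3-C4 double bond.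

The product `CCOC(=O)[C@@H:3]1[CH:9]=[N:7][NH:2][C@H:4]1C` is a neutral five-membered ring closed by the two new bonds, with both formal charges gone, and C3 and C4, which bear the ester and methyl groups, are now stereocentres.

Geometries from B3LYP-D3(BJ)/def2-SVP; on them electronic energies in the gas phase, barriers from the complex of the two partners. From the separated molecules this step's barrier at B3LYP/def2-SVP reads 8.7 kcal/mol; they first bind to a complex 4.9 kcal/mol below them, and from that complex the barriers here are counted. One caution: in a basis of this size each partner borrows the other's basis functions once the two are close, which lowers the complex and the transition state by a few kcal/mol against the separated molecules (basis-set superposition). Between B3LYP/def2-SVP and B3LYP-D3(BJ)/def2-SVP this step's barrier moves by -2.3 kcal/mol: from 13.6 kcal/mol to 11.3 kcal/mol. Among the 285 steps of its class computed alike the median move is -2.2 kcal/mol; between -3.2 kcal/mol and -1.2 kcal/mol lie eight of ten: this step lies inside that span. The barrier at B3LYP/def2-SVP with the class's median added came within 1.0 kcal/mol of the barrier at B3LYP-D3(BJ)/def2-SVP in eight of ten or more of these steps: allow for as much on a next step of the class. For this step too the sum came within the allowance: 11.4 kcal/mol, 0.1 kcal/mol from its barrier at B3LYP-D3(BJ)/def2-SVP; without the median added the miss is 2.3 kcal/mol; this step is itself among the 285 steps counted.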